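What can be read off the drawing before any energy is asked for? In `[H]/N=C(/C)[N:9](O)[CH2:8][CH3:4]` the nitrogen N9 carries a hydroxyl group, the carbon of an imine that also bears a methyl group, and an ethyl group. The ethyl group is the part that reacts. Its inner carbon C8 is bonded to N9, to the methyl carbon C4 and to the hydrogen H8.

Written out, the step is `[H]/N=C(/C)[N:9](O)[CH2:8][CH3:4]>>[H]/N=C(C)\[N+:9](O)=[C-:8]\[H].[CH4:4]`. C8-C4 breaks and C8-H8 breaks, while C4-H8 forms, so methane `[CH4:4]` leaves. What remains is `[H]/[C-:8]=[N+:9](O)/C(C)=N\[H]`, drawn with a formal negative charge on C8 and a formal positive charge on N9. C8-N9 rises to a double bond. At the saddle point the reacting atoms C8, C4 and H8 form a ring of three atoms.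

The geometries of the saddle point and of the minima on both sides were optimised at B3LYP-D3(BJ)/def2-SVP, and the other levels are single points on those geometries. Two things are open. How high is the barrier at each level? By how much does the number move when the level changes?

A convention is needed before any answer: what follows is electronic energy at B3LYP-D3(BJ)/def2-SVP in the gas phase wherever nothing else is named, with each barrier counted from the minimum at the reactant end of the path.

For the barrier, keeping the structures of the saddle point and of the minima on both sides as B3LYP-D3(BJ)/def2-SVP gave them, the barrier in electronic energy above the minimum at the reactant end of the path in the gas phase is 77.2 kcal/mol at B3LYP-D3(BJ)/def2-SVP, 76.9 kcal/mol at B3LYP/def2-SVP, 82.4 kcal/mol at M06-2X/def2-TZVP and 81.7 kcal/mol at ωB97M-V/def2-TZVP.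

What about the reaction energy? At the geometry's own level the calculation finds a 52.2 kcal/mol reaction energy in electronic energy between the minima at the two ends of the path at B3LYP-D3(BJ)/def2-SVP in the gas phase. With the dispersion term left off comes a 50.9 kcal/mol reaction energy in electronic energy between the minima at the two ends of the path at B3LYP/def2-SVP//B3LYP-D3(BJ)/def2-SVP in the gas phase. The third level yields a 54.0 kcal/mol reaction energy in electronic energy between the minima at the two ends of the path at M06-2X/def2-TZVP//B3LYP-D3(BJ)/def2-SVP in the gas phase. The fourth yields a 52.6 kcal/mol reaction energy in electronic energy between the minima at the two ends of the path at ωB97M-V/def2-TZVP//B3LYP-D3(BJ)/def2-SVP in the gas phase.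

Now the shifts of the barrier, in the same order of levels. Going from B3LYP-D3(BJ)/def2-SVP to B3LYP/def2-SVP//B3LYP-D3(BJ)/def2-SVP, in electronic energy in the gas phase, moves the barrier, counted from the minimum at the reactant end of the path, by 0.3 kcal/mol, which counts as about the same. Going from B3LYP-D3(BJ)/def2-SVP to M06-2X/def2-TZVP//B3LYP-D3(BJ)/def2-SVP, in electronic energy in the gas phase, raises the barrier, counted from the minimum at the reactant end of the path, by 5.1 kcal/mol. Going from B3LYP-D3(BJ)/def2-SVP to ωB97M-V/def2-TZVP//B3LYP-D3(BJ)/def2-SVP, in electronic energy in the gas phase, raises the barrier, counted from the minimum at the reactant end of the path, by 4.5 kcal/mol.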